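Two bonds have to be made in `[CH2:7]=[N+:5]=[N-:1].Cc1ccc(C[C:4]#[CH:6])cc1>>Cc1ccc(C[C:4]2=[CH:6][N:1]=[N:5][CH2:7]2)cc1`, C7-C4 and N1-C6, and no atom leaves either molecule. As drawn, from left to right, this step is a 1,3-dipolar cycloaddition of a diazo compound to an alkyne. In the diazo compound `[CH2:7]=[N+:5]=[N-:1]`, the carbon end C7 carries two hydrogens and is joined to the central nitrogen N5, which bears a formal positive charge, while the terminal nitrogen N1 bears a formal negative charge. The alkyne `[CH:6]#[C:4]Cc1ccc(C)cc1` is terminal: C6 carries one hydrogen, and C4 carries a methylene group that links it to a benzene ring with a methyl group in the para position. C7 bonds to the substituted alkyne carbon C4, and N1 bonds to the terminal carbon C6. C7-N5 drops to a single bond, and C4-C6, triple in the alkyne, drops to a double bond. The product `Cc1ccc(C[C:4]2=[CH:6][N:1]=[N:5][CH2:7]2)cc1` has a new five-membered ring with a nitrogen-nitrogen double bond and carries no formal charges; C7 is now the saturated ring carbon, and C4 holds the benzyl substituent. Geometries from B3LYP-D3(BJ)/def2-SVP; on them electronic energies in the gas phase, barriers from the complex of the two partners. This step's barrier reads 18.8 kcal/mol at B3LYP-D3(BJ)/def2-SVP and 20.0 kcal/mol at B3LYP-D3(BJ)/def2-TZVP, a move by +1.2 kcal/mol. In its class 54 steps are computed alike, median move +0.7 kcal/mol; eight of ten of those steps lie between 0.0 kcal/mol and +1.2 kcal/mol: this step lies at the upper edge of that span. The class's median added to the barrier at B3LYP-D3(BJ)/def2-SVP estimates the barrier at B3LYP-D3(BJ)/def2-TZVP for a next step computed alike, 0.7 kcal/mol being the allowance: in eight of ten cases or more a counted step stayed within the allowance. Taken as it is, this step's barrier at B3LYP-D3(BJ)/def2-SVP misses the one at B3LYP-D3(BJ)/def2-TZVP by 1.2 kcal/mol; with the median added it reads 19.5 kcal/mol and misses by 0.5 kcal/mol: within the allowance. The 54 steps counted include this step.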